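`COC(=O)C[C:4]([C-:7](C#N)[N+:9](C)=[CH2:3])=[O:2]>>COC(=O)C[C:4]1=[C:7](C#N)[N:9](C)[CH2:3][O:2]1`

`C[N+:9](=[CH2:3])[C-:7](C#N)[CH:4]=[O:2]>>C[N:9]1[CH2:3][O:2][CH:4]=[C:7]1C#N`

One class holds both reactions shown: taken from left to right as drawn, either one is a ring closure of an acyl azomethine ylide to a 4-oxazoline.

Both reactions involve the same five atoms in the same sequence, O2, C4, C7, N9 and C3, and the same changes of bond. On each left-hand side these atoms form an open chain: O2 is double-bonded to C4, C4 is singly bonded to C7, C7 carries a formal negative charge, N9 carries a formal positive charge, and N9 is double-bonded to C3. Each right-hand side is a neutral five-membered ring. The C3-O2 bond is new and closes this ring. The C4-O2 bond drops to a single bond, C7-C4 rises to a double bond, and N9-C3 drops to a single bond. No pair of atoms loses its bond entirely, and both formal charges are gone. The one group that is changed stands on C4, an atom whose bonds change: the (methoxycarbonyl)methyl member carries a (methoxycarbonyl)methyl group there, the hydrogen member a hydrogen. That group stays on C4 on both sides, and on the right-hand side C4 is next to O2, an end of the new bond. In the (methoxycarbonyl)methyl member, the methylene carbon of the group is bonded directly to C4, and the ester group lies further off.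

What is compared throughout is the electronic reaction energy in the gas phase; the structures of reactants and products were optimised once, at B3LYP-D3(BJ)/def2-SVP, and both levels use them; lower means further towards the negative; at 1.0 kcal/mol or less apart, two reaction energies are too close to call; a reaction energy is, for both members, the difference between the reactant and the product, each at its lowest located minimum, left-hand side subtracted from right-hand side. At B3LYP/def2-SVP the (methoxycarbonyl)methyl member shows a reaction energy of -3.3 kcal/mol, the hydrogen member one of -0.8 kcal/mol; the two differ by 2.5 kcal/mol, with the (methoxycarbonyl)methyl member the lower. The (methoxycarbonyl)methyl member has a reaction energy of -1.6 kcal/mol at B3LYP-D3(BJ)/def2-SVP, the hydrogen member one of -0.3 kcal/mol, so that the (methoxycarbonyl)methyl member lies 1.3 kcal/mol lower. The difference, the hydrogen member's reaction energy less the (methoxycarbonyl)methyl member's, is itself a reaction energy: that of a formal exchange, the hydrogen member's reaction run forwards and the (methoxycarbonyl)methyl member's run backwards. The shifts from B3LYP/def2-SVP to B3LYP-D3(BJ)/def2-SVP are +1.7 kcal/mol (the (methoxycarbonyl)methyl member) and +0.5 kcal/mol (the hydrogen member): the difference goes from +2.5 kcal/mol to +1.3 kcal/mol, a change of 1.2 kcal/mol. In this class, where 30 pairs of 33 reactions are counted, this change of level shifts a reaction energy by 0.5 kcal/mol and the difference within a pair by 0.5 kcal/mol, median sizes; in eight pairs out of ten the difference changes by at most 0.8 kcal/mol; ranking is possible at B3LYP/def2-SVP for 22 pairs: at B3LYP-D3(BJ)/def2-SVP the ranking comes out the same in 22, opposite in none, too close to call in none; this pair is one of the pairs counted for the class. In the case of one more pair from this class, estimate the difference at B3LYP-D3(BJ)/def2-SVP by the one at B3LYP/def2-SVP; eight times out of ten the two lie within 0.8 kcal/mol; the lower member stays the lower in 22 of 22 pairs that can be ranked; single reaction energies are shifted no more than differences in this class: 0.5 kcal/mol against 0.5 kcal/mol in the median; the 0.8 kcal/mol reflects how the differences scatter, not how accurate either level is. Held against that rule, this pair's difference changes by 1.2 kcal/mol, outside the rule's 0.8 kcal/mol; and the (methoxycarbonyl)methyl member keeps the lower reaction energy from B3LYP/def2-SVP to B3LYP-D3(BJ)/def2-SVP.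

How often such an estimate holds was counted on some computed cases of the class; for further cases it may hold less often.

B3LYP-D3(BJ)/def2-SVP puts the reaction energies too high: on the same geometries ωB97M-V/def2-TZVP gives -8.2 kcal/mol for the (methoxycarbonyl)methyl member and -7.3 kcal/mol for the hydrogen member.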